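The bond to be made in `CC(C)[C:6]([C-:2](S(C)(=O)=O)[N+:3](C)=[CH2:7])=[O:1]>>CC(C)[C:6]1=[C:2](S(C)(=O)=O)[N:3](C)[CH2:7][O:1]1` is C7-O1, and no bond is drawn as breaking. In the same step C2-C6 rises to a double bond, N3-C7 drops to a single bond, and C6-O1 drops to a single bond. As drawn, from left to right, this step is a ring closure of an acyl azomethine ylide to a 4-oxazoline.

The reactant `CC(C)[C:6]([C-:2](S(C)(=O)=O)[N+:3](C)=[CH2:7])=[O:1]` is an open chain with two formal charges: C2 carries the negative charge and N3 the positive one. C2 stands between N3 and C6, and it also bears the methylsulfonyl group. N3 bears a methyl group and is doubly bonded to C7, a methylene end. C6 is a carbonyl carbon, doubly bonded to O1, and it bears an isopropyl group. Reading along the chain gives O1, C6, C2, N3 and C7, so the two atoms at its ends are the ones that join. The product `CC(C)[C:6]1=[C:2](S(C)(=O)=O)[N:3](C)[CH2:7][O:1]1` carries no formal charges. Its ring has five members. In it, C2 keeps the methylsulfonyl group, C6 keeps the isopropyl group and N3 keeps its methyl group, while C7 stands as a methylene group between N3 and O1.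

To follow the path, a convention is needed. Throughout, unless something else is named, barriers are counted from the minimum at the reactant end of the path and given in electronic energy, in the gas phase, at B3LYP-D3(BJ)/def2-SVP. Here bond orders are Wiberg bond orders in the IAO basis.

Attention goes to C7 and O1, the two atoms that have to be joined. 2% into the stretch of the path in which the bonds change, the electronic energy at B3LYP-D3(BJ)/def2-SVP in the gas phase stands at 1.0 kcal/mol above the minimum at the reactant end of the path; C7-O1 is 2.42 Å long (bond order 0.15).

Where does the transition state lie? The transition state comes at 44% of the stretch of the path in which the bonds change. How far has the bond change come there? Judged by how far the bond change has come at the transition state, 30% (under 40% early, over 60% late), the transition state is early; the per cent of the stretch says where it lies on the way, which is another measure. The path runs in two stages through a single transition state, with no minimum between them.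

How high is the barrier? The path carries a barrier that comes to 2.3 kcal/mol in electronic energy above the minimum at the reactant end of the path at B3LYP-D3(BJ)/def2-SVP in the gas phase, and next to it stands a barrier that comes to 1.2 kcal/mol in electronic energy above the minimum at the reactant end of the path at ωB97M-V/def2-TZVP//B3LYP-D3(BJ)/def2-SVP in the gas phase.

At which point is the new bond between C7 and O1 half changed? C7-O1 is half changed at 62% of the stretch of the path in which the bonds change.

Which length and energy go with C7-O1 near the close of the stretch? 98% into the stretch of the path in which the bonds change, the electronic energy at B3LYP-D3(BJ)/def2-SVP in the gas phase stands at 8.3 kcal/mol below the minimum at the reactant end of the path; C7-O1 is 1.50 Å long (bond order 0.85).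

The point at 98% of that stretch is not the path's end: its energy stands 2.8 kcal/mol above the minimum at the product end of the path. The calculation gives a reaction energy of -11.1 kcal/mol in electronic energy between the minima at the two ends of the path at B3LYP-D3(BJ)/def2-SVP in the gas phase.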